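Let us put both partners on the board and read what sits where. The first is `[H]/N=[CH:1]\[CH:3]=O`: C1 is the imine carbon, it carries one hydrogen and a double bond to nitrogen, and it is joined by a single bond to C3, the carbon of the formyl group. The second is `C/[CH:9]=[CH:5]\N`: a carbon-carbon double bond with a methyl group on C9 and an amino group on C5. The product is `[H]/N=[CH:1]\[CH:9](C)[CH:5](N)[CH:3]=O`. In it the two alkene carbons stand between C1 and C3. Reading the drawings against each other, C5-C3 forms, C9-C1 forms, C3-C1 breaks, and C5-C9 drops to a single bond. The four reacting atoms C1, C3, C5 and C9 make up a ring of four atoms at the transition state.

What would one expect from the drawings alone? The forecaster reasoned that the amino group pushes electron density onto C9, so that C9 should be the attacking end. It thought that C1 should be the carbon to receive that attack. The forecaster therefore expected C9-C1 to change before C5-C3. It reasoned that the formyl group would leave C1 for C5 only once the attack had made C5 ready to accept it. The forecaster pictured an addition stage and then a migration stage of the formyl group, so the path would run in two stages through a single saddle. The forecaster argued that the saddle should already involve the loosening of a carbon-carbon single bond, so it expected a late transition state. It also expected the cost to be raised by charge separation with nothing around to stabilise it.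

Now we walk the path. Two conventions before any number: what follows is electronic energy at B3LYP-D3(BJ)/def2-SVP in the gas phase wherever nothing else is named, with each barrier counted from the complex of the two partners, and by bond order is meant the Wiberg bond order in the IAO basis.

We begin at the reactant end of the stretch and look at the two gaps between the partners and at the bond inside the imino aldehyde: at 3% of the stretch of the path in which the bonds change the electronic energy at B3LYP-D3(BJ)/def2-SVP in the gas phase is 18.2 kcal/mol above the complex of the two partners, with C5-C3 at 2.24 Å (bond order 0.11), C9-C1 at 2.44 Å (0.05), C3-C1 at 1.51 Å (0.97).

Next we go to the top. How high is it? The calculation finds a barrier of 66.4 kcal/mol in electronic energy above the complex of the two partners at B3LYP-D3(BJ)/def2-SVP in the gas phase. On the same geometries, the second level yields a barrier of 66.2 kcal/mol in electronic energy above the complex of the two partners at ωB97M-V/def2-TZVP//B3LYP-D3(BJ)/def2-SVP in the gas phase. As to the height, the blind forecast of 38.0 kcal/mol for the barrier in electronic energy above the complex of the two partners at B3LYP-D3(BJ)/def2-SVP in the gas phase lies 28.4 kcal/mol under the calculated value.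

Where on the stretch does that top lie? The transition state lies at 45% of the stretch of the path in which the bonds change. The blind forecast that the transition state would be late does not hold: judged by how far the bond changes have come, the transition state is central.

Which of the two new bonds moves ahead of the other? Concerning the sequence, the forecast that C9-C1 would change before C5-C3 along the path does not hold: along the path C5-C3 changes before C9-C1.

And is there a pause between them? On the shape of the path, the forecast that the path would run in two stages does not hold: along the path the bonds change in one stage.

What remains is the product end, where we look at the same three distances once again: at 96% of the stretch of the path in which the bonds change the electronic energy at B3LYP-D3(BJ)/def2-SVP in the gas phase is 14.1 kcal/mol above the complex of the two partners, with C5-C3 at 1.51 Å (bond order 0.95), C9-C1 at 1.75 Å (0.87), C3-C1 at 2.30 Å (0.06).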